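`C[C:5]#[N+:8][S-:1].c1coc([CH:4]=[O:9])n1>>C[C:5]1=[N:8][S:1][C@H:4](c2ncco2)[O:9]1`

`[CH:5]#[N+:8][S-:1].c1coc([CH:4]=[O:9])n1>>c1coc([C@@H:4]2[S:1][N:8]=[CH:5][O:9]2)n1`

Taken from left to right as drawn, the one reaction is a 1,3-dipolar cycloaddition of a nitrile sulfide to a carbonyl group and so is the other.

Both reactions have the same carbonyl partner on the left-hand side: an oxazole ring that carries a formyl group at the ring carbon between its oxygen and its nitrogen, with C4 as the carbonyl carbon and O9 as the carbonyl oxygen. Beside it stands the nitrile sulfide, a chain of C5, N8 and S1 with a triple bond between C5 and N8, a formal positive charge on N8 and a formal negative charge on S1. The right-hand side of each reaction is one molecule, a five-membered ring of C5, N8, S1, C4 and O9, in which C4 bears the oxazole ring. Two bonds form: C5-O9 and S1-C4. O9-C4 drops to a single bond, and C5-N8, triple on the left-hand side, is drawn double on the right-hand side. The two formal charges are gone. The one group that is changed stands on C5: a methyl group in the methyl member, a hydrogen atom in the hydrogen member. On the left-hand side it sits on the nitrile carbon, on the right-hand side on the ring carbon between N8 and O9: on each side, directly on an atom whose bonds change.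

The same structures, those optimised in the gas phase, are used in both media; what is compared throughout is the electronic reaction energy at B3LYP-D3(BJ)/def2-SVP; a reaction energy is, for both members, the difference between the separate, relaxed molecules of the two sides, left-hand side subtracted from right-hand side; two reaction energies within 1.0 kcal/mol of each other are too close to call; otherwise the more negative one is named as the lower.

For the reaction energy in the gas phase the calculation returns -32.5 kcal/mol for the methyl member and -33.8 kcal/mol for the hydrogen member; the two differ by 1.3 kcal/mol, with the hydrogen member the lower.

Taken in a conductor-like polarizable continuum model of toluene, the reaction energy is -29.4 kcal/mol in the methyl member's case and -31.6 kcal/mol in the hydrogen member's: a difference of 2.2 kcal/mol, and the hydrogen member lies lower.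

The difference, the hydrogen member's reaction energy less the methyl member's, is what a formal exchange would cost or give: the hydrogen member's reaction forwards together with the methyl member's backwards.

Between the gas phase and the conductor-like model of toluene the shifts in reaction energy are +3.1 kcal/mol for the methyl member, +2.2 kcal/mol for the hydrogen member; the difference between the two changes by 0.9 kcal/mol, from -1.3 kcal/mol to -2.2 kcal/mol.

For this class the count runs over 38 pairs, which draw on 36 reactions: one reaction energy shifts by 2.4 kcal/mol and a pair's difference by 0.9 kcal/mol (median sizes); in eight pairs out of ten the difference changes by 1.4 kcal/mol at most; a lower member is named in the gas phase in 31 pairs; in the conductor-like model of toluene that member stays lower in 29, gives way in none, and the call is too close in 2; this pair is part of that count.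

For one more pair from the class, the difference in the gas phase is kept as the estimate in the conductor-like model of toluene, with 1.4 kcal/mol either way covering eight cases out of ten; in 29 of the 31 ranked pairs the lower member stays the same; the 0.9 kcal/mol of a difference compares with 2.4 kcal/mol for a reaction energy on its own: at least double; the accuracy of the continuum model is not what these counts test.

In this pair the difference changes by 0.9 kcal/mol, within the rule's 1.4 kcal/mol; and the hydrogen member keeps the lower reaction energy from the gas phase to the conductor-like model of toluene.

How often such an estimate holds was counted on some computed cases of the class; for further cases it may hold less often.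

On the same geometries the more reliable ωB97M-V/def2-TZVP gives gas-phase reaction energies of -40.8 kcal/mol for the methyl member and -41.9 kcal/mol for the hydrogen member.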